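What could the forecaster see, and what was hidden from it? It had the drawn structures, the bonds that change, the level and the medium, and it had no number of the calculation. Its whole evidence was the drawn step, `n1c(N)nc2c([c:8]1[Cl:2])N(C(=O)CN2Cc1ncc(C)c(c1C)OC)CCN1CCCC1.c1cc[n-:5]n1>>c1nc(CN2CC(=O)N(CCN3CCCC3)c3c2nc(N)n[c:8]3-[n:5]2cccn2)c(c(c1C)OC)C.[Cl-:2]`.

In the drawing Cl2 is bonded to C8, in the ring that carries the amino group, and the pyrazolide has its negative charge on N5. C8-N5 forms and C8-Cl2 breaks. In kind, the step is an attack by an anionic nucleophile at an aromatic carbon that bears a halogen.

What has to be known? How high the barrier is, and how long the two bonds are at the saddle point.

The forecaster reasoned that the amino group, the tertiary ring amine and the amide nitrogen would push density into the ring. It expected that ring to be a poor acceptor of extra charge. The forecaster assumed that the anion would bind to the substrate through weak contacts with its polarized hydrogens and should give up part of that binding at the transition state. The forecaster concluded that both effects would push the barrier up, while it expected the anionic gas-phase setting and the good leaving group to pull the other way.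

For the bonds, the forecaster judged chloride to be the more stable gas-phase anion, and it reasoned that the step should run downhill. It expected a transition state that was not very late. The forecaster argued that the short reach of first-row bonds and the drive of addition would make C8-N5 fairly short. It expected C8-Cl2 to be moderately stretched beyond its normal length.

What can the numbers be trusted to mean? OrbMol v2 (a neural network potential) yielded both energies and geometries. The zero is the complex of the two partners, in gas-phase free energy (low modes after Grimme, 1 atm and 298 K).

How high, then, is the climb? The calculation arrives at a barrier that comes to 13.8 kcal/mol. The blind forecast of 20.0 kcal/mol for the barrier ended up 6.2 kcal/mol too high. For the step as a whole, the computed figure is a -38.9 kcal/mol reaction energy between the path's two minima, where the products remain together as one complex. The start is one located arrangement of the partners, in one conformer, which need not be the lowest.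

Before the bonds can be judged, one definition is needed: charges and Wiberg bond orders are those of GFN2-xTB. What has happened to the charge between the two partners? The pyrazolide has given up electron density at the transition state, and the substrate has taken up electron density at the transition state.

Now the new bond. The product shows C8-N5 measuring 1.42 Å at the path's end. The saddle point has a bond order of 0.38 for C8-N5 in the transition state beside C8-N5 measuring 1.99 Å at the saddle. The forecast of 1.88 Å for C8-N5 lay 0.11 Å too short.

And the bond to chlorine? The reactant shows C8-Cl2 of length 1.75 Å at the reactant end. The optimised transition state has a bond order of 0.89 for C8-Cl2 at the transition state beside a C8-Cl2 length of 1.79 Å at the saddle point. The forecast of 2.12 Å for C8-Cl2 proved 0.33 Å too long. The potential imitates ωB97M-V/def2-TZVPD. To agree with DFT on steps of this kind, the energy of the saddle point was lowered by three tenths of a kcal/mol.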